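The 2-furyl member is `C[C:4]([O:8][C@@H:3](c1ccco1)[CH:2]=[CH2:7])=[CH2:5]>>C[C:4](=[O:8])[CH2:5][CH2:7]/[CH:2]=[CH:3]\c1ccco1`, and the methylcarbamoyl member is `CNC(=O)[C@@H:3]([CH:2]=[CH2:7])[O:8][C:4](C)=[CH2:5]>>CNC(=O)/[CH:3]=[CH:2]\[CH2:7][CH2:5][C:4](C)=[O:8]`.

The two reactions shown share their class: either one, taken from left to right as drawn, is a Claisen-type [3,3]-sigmatropic rearrangement of an allyl vinyl or allyl aryl ether, sulfide or amine.

Both reactions involve the same six labelled atoms, C2, C3, O8, C4, C5 and C7, and in both C4 carries a methyl group on each side. On the left-hand side stands an ether: O8 joins C3 to C4, C4 is double-bonded to the methylene end C5, and C3 carries a vinyl unit, C2 double-bonded to the methylene end C7. On the right-hand side stands an open-chain ketone: C4 is the carbonyl carbon, bonded to O8, and the chain is C4, C5, C7, C2, C3, with a double bond between C2 and C3. The right-hand side has the new bond C5-C7, and O8-C3 is lost. C4-O8 and C3-C2 are double bonds there, while C5-C4 and C2-C7 are single bonds. The one group changed sits on C3, an atom whose bonds change, on both sides: on the ether carbon bearing O8 on the left, on the alkene end on the right. In the 2-furyl member it is a furan ring, joined through the ring carbon beside the ring oxygen; in the methylcarbamoyl member it is an amide carbonyl carbon whose nitrogen bears a methyl group.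

The structures of reactants and products were optimised once, at B3LYP-D3(BJ)/def2-SVP, and both levels use them; what is compared throughout is the electronic reaction energy in the gas phase; a reaction energy is, for both members, the difference between the reactant and the product, each at its lowest located minimum, left-hand side subtracted from right-hand side; lower means further towards the negative; at 1.0 kcal/mol or less apart, two reaction energies are too close to call.

At B3LYP-D3(BJ)/def2-SVP the 2-furyl member shows a reaction energy of -27.0 kcal/mol, the methylcarbamoyl member one of -22.5 kcal/mol: the 2-furyl member is lower in reaction energy by 4.5 kcal/mol.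

The reaction energies at ωB97M-V/def2-TZVP are -24.1 kcal/mol (the 2-furyl member) and -20.8 kcal/mol (the methylcarbamoyl member): a difference of 3.3 kcal/mol, and the 2-furyl member lies lower.

On paper, the methylcarbamoyl member's reaction forwards and the 2-furyl member's backwards add up to an exchange, whose energy is the methylcarbamoyl member's reaction energy less the 2-furyl member's.

From B3LYP-D3(BJ)/def2-SVP to ωB97M-V/def2-TZVP, +2.9 kcal/mol is the shift of the 2-furyl member's reaction energy and +1.7 kcal/mol that of the methylcarbamoyl member's; the difference reads +4.5 kcal/mol at B3LYP-D3(BJ)/def2-SVP and +3.3 kcal/mol at ωB97M-V/def2-TZVP and so changes by 1.2 kcal/mol.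

For 1,459 pairs from 1,490 reactions of the class, a pair's difference changes by a median of 0.7 kcal/mol, against 1.1 kcal/mol for a reaction energy alone, both as sizes; in eight pairs out of ten the change is 1.5 kcal/mol or less; for the 1,071 pairs that can be ranked at B3LYP-D3(BJ)/def2-SVP, the ranking at ωB97M-V/def2-TZVP is the same in 929, reversed in 1 and too close to call in 141; this pair is part of that count.

For one more pair from the class, take the difference as it stands at B3LYP-D3(BJ)/def2-SVP and use that value at ωB97M-V/def2-TZVP: eight pairs out of ten stay within 1.5 kcal/mol; of the 1,071 ranked pairs the ranking survives in 929; for a single reaction energy the median shift is 1.1 kcal/mol, above the difference's 0.7 kcal/mol yet under two times that; whether either level is right in itself, these counts do not say.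

Carried over unchanged, this pair's difference would be off by 1.2 kcal/mol, within the 1.5 kcal/mol allowed; at B3LYP-D3(BJ)/def2-SVP as at ωB97M-V/def2-TZVP, the lower reaction energy belongs to the 2-furyl member.

How often such an estimate holds was counted on some computed cases of the class; for further cases it may hold less often.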